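`C[N:3]=[C:8]=[N:2]CC#N.C[C:5](=[O:4])[OH:10]`

A methyl group sits on N3 and a methylene carrying a cyano group sits on N2, and both nitrogens are double-bonded to C8, the central carbon of the carbodiimide on the left of `C[N:3]=[C:8]=[N:2]CC#N.C[C:5](=[O:4])[OH:10]>>C/[N:3]=[C:8](/[NH:2]CC#N)[O:4][C:5](C)=[O:10]`. Its partner is acetic acid: C5 bears a methyl group, O4 is the carbonyl oxygen, and O10 is the hydroxyl oxygen, with H10 attached. The step drawn here, read from left to right, is an addition of a carboxylic acid to a carbodiimide over a ring of six, giving the O-acylisourea. The right-hand side holds one molecule, `C/[N:3]=[C:8](/[NH:2]CC#N)[O:4][C:5](C)=[O:10]`, in which an acetyl group is joined through O4 to C8. Two bonds are new there, N2-H10 and C8-O4, and O10-H10 is gone. N2-C8 drops to a single bond, which leaves N2 with three single bonds: to C8, to the former H10 and to the methylene. The two oxygens of the acid exchange their roles: O4-C5 drops to a single bond, and C5-O10 rises to a double bond. O4 now links C8 to C5, and O10 is the carbonyl oxygen of the acetyl group. C8 carries three neighbours on the right, N2, N3 and O4, each a heteroatom. The geometries come from B3LYP-D3(BJ)/def2-SVP and stay the same at both levels; electronic energies in the gas phase are used throughout; each reaction energy is taken between the separate, relaxed molecules of the two sides. This step's reaction energy reads -18.3 kcal/mol at M06-2X/def2-TZVP and -19.3 kcal/mol at ωB97M-V/def2-TZVP: a shift of -1.0 kcal/mol. Within the class, over 49 counted steps, shifts run from -1.3 kcal/mol to -0.8 kcal/mol in eight cases of ten, with a median of -1.0 kcal/mol; this step is among those counted and lies inside that span. As to a further step of the class, its reaction energy at M06-2X/def2-TZVP less 1.0 kcal/mol stands for the one at ωB97M-V/def2-TZVP, allowing 0.3 kcal/mol, as far as that span reaches from the median; such a margin covers the move from one level to the other and says nothing of the error left at the second. Worked on this step, -18.3 kcal/mol less 1.0 kcal/mol makes -19.3 kcal/mol: the value at ωB97M-V/def2-TZVP, to the tenth.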